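`C[CH2:6][OH:1].c1ccc([C:4](c2ccoc2)=[O:9])cc1`

Let's start with what you can read off the drawing. C6 carries a methyl group, the hydroxyl oxygen O1 and the hydrogen H6, and O1 carries H1. In the other molecule, C4 carries a phenyl ring and a furan ring, and its double bond goes to O9. Here is the step as drawn: `C[CH2:6][OH:1].c1ccc([C:4](c2ccoc2)=[O:9])cc1>>C[CH:6]=[O:1].c1ccc([C@H:4](c2ccoc2)[OH:9])cc1`. The step drawn here, read from left to right, is an uncatalysed transfer of two hydrogens from an alcohol to a carbonyl group.

What has to change, you can see from the structures: H6-C4 and H1-O9 form, H6-C6 and O1-H1 break, C6-O1 rises to a double bond, and C4-O9 drops to a single bond.

So what would you foresee from the structures alone? The forecaster reasoned that breaking the carbon-hydrogen bond on C6 with no intermediate to help would be costly. It reasoned that C4 would lose its conjugation with both rings as it pyramidalized, and that this would push the barrier further up. The forecaster expected a barrier well above those of catalysed transfers. The forecaster thought the proton motion from O1 to O9 should be the easier one, so that O1-H1 would lengthen first and the heavier hydride transfer from C6 to C4 would come next. The forecaster judged that the transition state would be central, with the hydride transfer the harder part and the proton already largely moved. The forecaster pictured a single transition state with no intermediate, and it concluded that the path would run in one stage.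

Now let's walk the path. Unless something else is named, barriers are counted from the complex of the two partners and given in electronic energy, in the gas phase, at B3LYP-D3(BJ)/def2-SVP. By bond order is meant the Wiberg bond order in the IAO basis, by charge the IAO charge.

Where does the transition state lie? The transition state is reached at 46% of the stretch of the path in which the bonds change. Keep your eye on H6 and H1 there. In the calculation, 46% into the stretch of the path in which the bonds change, the electronic energy at B3LYP-D3(BJ)/def2-SVP in the gas phase stands at 36.7 kcal/mol above the complex of the two partners; H6-C4 is 1.36 Å long (bond order 0.44), H1-O9 is 1.14 Å long (0.49), H6-C6 is 1.33 Å long (0.47), O1-H1 is 1.25 Å long (0.38). On where this saddle point sits, the blind forecast that the transition state would be central holds: the four forming and breaking bonds have made 54% of their change in bond order at the transition state, on average: by that measure (under 40% early, over 60% late) it is central; where it lies on the way, in per cent of the stretch, is another measure.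

How high is the climb? The calculation comes to a 39.6 kcal/mol barrier above the complex of the two partners, in electronic energy at ωB97M-V/def2-TZVP//B3LYP-D3(BJ)/def2-SVP in the gas phase. The path's own figure is a 36.7 kcal/mol barrier above the complex of the two partners, in electronic energy at B3LYP-D3(BJ)/def2-SVP in the gas phase. The blind forecast of 40.0 kcal/mol for the barrier in electronic energy above the complex of the two partners at B3LYP-D3(BJ)/def2-SVP in the gas phase was 3.3 kcal/mol too high.

Do the bonds change together or one after the other? Along the path H1-O9 and H6-C4 change together. The blind forecast that O1-H1 would change before H6-C6 along the path stays open: the calculation does not settle it. As for the shape of the path, the forecast that the path would run in one stage holds: the path runs in one stage.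

Turn now to the far side of the barrier and read H6-C6 and O1-H1 once more. On the computed path, 96% into the stretch of the path in which the bonds change, the electronic energy at B3LYP-D3(BJ)/def2-SVP in the gas phase stands at 23.7 kcal/mol above the complex of the two partners; H6-C4 is 1.11 Å long (bond order 0.83), H1-O9 is 0.98 Å long (0.77), H6-C6 is 1.79 Å long (0.08), O1-H1 is 1.68 Å long (0.10). At 96% of that stretch the path is not yet at its end: the energy there lies 16.3 kcal/mol above the minimum at the product end of the path. The calculation finds a reaction energy that comes to 7.4 kcal/mol between the minima at the two ends of the path, in electronic energy at B3LYP-D3(BJ)/def2-SVP in the gas phase.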